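To see which bonds have to be made and which broken, start from the labelled drawing: `Clc1cccc([C:7]#[N+:1][O-:4])c1.COC(=O)[C:9]#[C:2]C(F)(F)F>>COC(=O)[c:9]1[c:7](-c2cccc(Cl)c2)[n:1][o:4][c:2]1C(F)(F)F`. As drawn, from left to right, this step is a 1,3-dipolar cycloaddition of a nitrile oxide to an alkyne.

Two bonds have to be made, C7-C9 and O4-C2, and no drawn bond has to be broken outright. Two molecules stand on the left. One of them, `[O-:4][N+:1]#[C:7]c1cccc(Cl)c1`, is the nitrile oxide: a chain of three atoms, C7, N1 and O4, with a triple bond C7-N1 and a single bond N1-O4. N1 carries a formal plus charge and O4 a formal minus charge. C7 bears a benzene ring with a chlorine at the meta position. The other, `COC(=O)[C:9]#[C:2]C(F)(F)F`, is the alkyne, with its triple bond between C9 and C2. Its two ends differ: C9 bears a methyl ester group and C2 a trifluoromethyl group, and neither carbon has a hydrogen on it. One molecule stands on the right, `COC(=O)[c:9]1[c:7](-c2cccc(Cl)c2)[n:1][o:4][c:2]1C(F)(F)F`, an isoxazole. Its ring has five atoms: three carbons, one nitrogen and one oxygen. The new bond C7-C9 joins the carbon bearing the chlorinated benzene ring to the carbon bearing the ester group. The new bond O4-C2 joins the oxygen of the nitrile oxide to the carbon bearing the trifluoromethyl group. C7-N1 and C9-C2, each triple on the left, are drawn as ring bonds on the right. The product carries no formal charge.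

The energies are electronic, in the gas phase; a reaction energy is the difference between the separate, relaxed molecules of the two sides; both levels are run on one set of geometries, from B3LYP-D3(BJ)/def2-SVP. For this step the calculation gives a reaction energy of -84.0 kcal/mol at B3LYP-D3(BJ)/def2-SVP and of -87.8 kcal/mol at ωB97M-V/def2-TZVP; that is a shift of -3.8 kcal/mol. Within the class, over 231 counted steps, the shift has a median of -3.5 kcal/mol, eight of ten from -4.5 kcal/mol to -2.6 kcal/mol; among those counted, this step lies inside that span. Given a further step of the class, take 3.5 kcal/mol off the value at B3LYP-D3(BJ)/def2-SVP, and the result estimates its reaction energy at ωB97M-V/def2-TZVP, usually to within 1.0 kcal/mol, as far as that span reaches from the median; the margin is on the shift between the two levels alone, not on how accurate either level is. Worked on this step, -84.0 kcal/mol less 3.5 kcal/mol makes -87.5 kcal/mol; the calculation at ωB97M-V/def2-TZVP has -87.8 kcal/mol, a gap of 0.3 kcal/mol, inside the margin.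

How often such an estimate holds was counted on some computed cases of the class; for further cases it may hold less often.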